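I start with the drawing. The reaction is `CS[c:7]1o[cH:5][cH:4][cH:6]1.C1COC([CH:8]=[O:2])O1>>CS[C@@:7]12O[C@@H:5]([CH:4]=[CH:6]1)[O:2][C@H:8]2C1OCCO1`: a furan with a methylthio group on C7, the ring carbon next to the ring oxygen, meets the aldehyde `[O:2]=[CH:8]C1OCCO1`, whose carbonyl carbon C8 carries a dioxolane ring. Two new bonds form, C7-C8 and C5-O2, and C5 is the other carbon beside the ring oxygen. In the drawing, C6-C4 rises to a double bond, while C8-O2 drops to a single bond. The second member starts from `CO[c:7]1[cH:6][cH:4][cH:5]o1` and has a methoxy group on C7, with everything else unchanged. The one change therefore sits directly on an atom that gains a bond.

The forecaster expected both groups to act as lone-pair donors on a reacting carbon. The forecaster reasoned that the methoxy group would share its lone pair well with the ring in the reactant and would give up part of that as C7 pyramidalized. The forecaster thought, probably mistakenly, that a large, polarizable sulfur would stabilize positive character at C7 better than oxygen, which is normally the stronger π donor. The forecaster concluded that the methylthio member would have the lower barrier and guessed a size for the gap.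

What follows is electronic energy at ωB97M-V/def2-TZVP on geometries from B3LYP-D3(BJ)/def2-SVP in the gas phase, with each barrier counted from the separated molecules, wherever nothing else is named. The blind forecast that the methylthio member would have the lower barrier does not hold: the barrier in electronic energy above the separated molecules at ωB97M-V/def2-TZVP//B3LYP-D3(BJ)/def2-SVP in the gas phase for the methoxy member, 19.3 kcal/mol, is lower than that for the methylthio member, 20.6 kcal/mol. On the size of the gap, the blind forecast of 1.5 kcal/mol for the gap by which the methylthio member would lie below the other, both barriers taken in electronic energy above the separated molecules at ωB97M-V/def2-TZVP//B3LYP-D3(BJ)/def2-SVP in the gas phase, came out 2.8 kcal/mol too large. In the calculation, the barrier in electronic energy above the separated molecules at ωB97M-V/def2-TZVP//B3LYP-D3(BJ)/def2-SVP in the gas phase of the methylthio member lies 1.3 kcal/mol above that of the methoxy member.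

Now the two transition states. The bond orders are of Wiberg's kind, in the IAO basis and the charges are IAO charges, at B3LYP-D3(BJ)/def2-SVP. The group sits on C7, and the question there is the new bond C7-C8. The methylthio member shows 1.86 Å for C7-C8 and 1.98 Å for C5-O2 at the transition state of the methylthio member, and the methoxy member shows 1.87 Å for C7-C8 and 2.09 Å for C5-O2 at the transition state of the methoxy member. The two members are about the same in the C7-C8 distance, the charge on C5 and the charge on C8, all at the transition state. Then comes the bond from the carbonyl oxygen to the ring: C5-O2 at the transition state of the methylthio member, 1.98 Å, is shorter than that bond at the transition state of the methoxy member, 2.09 Å. At the transition state of the methoxy member, C5-O2 is less advanced than C7-C8. The transition state is central in both members.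

Charge comes next, starting at the carbon that bears the group: the charge on C7 at the transition state of the methylthio member, 0.06 e, is more negative than that at the transition state of the methoxy member, 0.34 e. At the carbonyl oxygen, the charge on O2 at the transition state of the methoxy member, -0.51 e, is more negative than that at the transition state of the methylthio member, -0.48 e.

The step ends at `CS[C@@]12C=C[C@@H](O[C@H]1C1OCCO1)O2` for the methylthio member and at `CO[C@]12C=C[C@H](O[C@@H]1C1OCCO1)O2` for the methoxy member. The reaction energy in electronic energy between the separate, relaxed molecules of the two sides at ωB97M-V/def2-TZVP//B3LYP-D3(BJ)/def2-SVP in the gas phase for the methoxy member, -5.7 kcal/mol, is lower than that for the methylthio member, -3.4 kcal/mol. For a second look at the barriers, the barrier in electronic energy above the separated molecules at B3LYP-D3(BJ)/def2-SVP in the gas phase for the methoxy member, 15.7 kcal/mol, is lower than that for the methylthio member, 18.1 kcal/mol.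

How does the barrier go with the C5-O2 distance at the transition state in this pair?

In this pair the lower barrier in electronic energy above the separated molecules at ωB97M-V/def2-TZVP//B3LYP-D3(BJ)/def2-SVP in the gas phase goes with the longer C5-O2 distance at the transition state.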